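Which ways can this diene and this aldehyde join into a ring, and what barrier does each way have?

Let us begin with the drawings. The diene is `FC(F)(F)/[CH:6]=[CH:4]/[CH:7]=[CH2:5]`. Its end carbon C6 carries the trifluoromethyl group, and its other end, C5, is an unsubstituted methylene. The dienophile is `C[C:1](C=O)=[CH2:8]`. Its carbon C1 carries a methyl group and a formyl group, and C8 is an unsubstituted methylene.

Each end of the diene can pair with either end of the dienophile, and that gives the fork. On the meta paths C5-C1 and C6-C8 form, as drawn in `FC(F)(F)/[CH:6]=[CH:4]/[CH:7]=[CH2:5].C[C:1](C=O)=[CH2:8]>>C[C@:1]1(C=O)[CH2:5][CH:7]=[CH:4][C@H:6](C(F)(F)F)[CH2:8]1`. On the ortho paths C5-C8 and C6-C1 form, as drawn in `FC(F)(F)/[CH:6]=[CH:4]/[CH:7]=[CH2:5].C[C:1](C=O)=[CH2:8]>>C[C@@:1]1(C=O)[C@H:6](C(F)(F)F)[CH:4]=[CH:7][CH2:5][CH2:8]1`. Either pairing closes a six-membered ring. On every path C7-C4 rises to a double bond, C5-C7 and C4-C6 drop to single bonds, and C1-C8 drops to a single bond. Each pairing also comes in two forms, named after the formyl group: endo has it pointing towards the diene's two inner carbons, exo away from them. That makes four paths: exo meta, endo meta, exo ortho and endo ortho.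

The forecaster reasoned that an ortho path would build two heavily substituted centres next to each other in one new bond, C6-C1. It reasoned that each meta bond would pair a substituted carbon with an unsubstituted methylene. The forecaster expected that both meta transition states would lie below both ortho ones. The forecaster reasoned that a formyl group in the endo position would cost more than a methyl group there. The forecaster judged that exo would come out slightly below endo in each pair, and that the endo ortho path would come last.

The setting, unless another is named: electronic energy, ωB97M-V/def2-TZVP//B3LYP-D3(BJ)/def2-SVP, the gas phase, with a barrier measured from the separated molecules. As to the four barriers, the blind forecast that the barriers would rise in the order the exo meta path, the endo meta path, the exo ortho path and the endo ortho path stays open: the calculation does not settle it: in rising order of the barrier in electronic energy above the separated molecules at ωB97M-V/def2-TZVP//B3LYP-D3(BJ)/def2-SVP in the gas phase: the endo ortho path, 19.5 kcal/mol, and the endo meta path, 20.1 kcal/mol, and the exo meta path, 20.3 kcal/mol, and the exo ortho path, 20.3 kcal/mol, about the same.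

Now let us follow the new bonds to each transition state. Charges are IAO charges and bond orders are Wiberg bond orders in the IAO basis, at B3LYP-D3(BJ)/def2-SVP.

Take the meta pair. C5-C1 has covered 24% of the way to its product bond order at the transition state of the exo meta path, while C6-C8 has covered 44% of the way to its product bond order. C5-C1 has covered 22% of the way to its product bond order at the transition state of the endo meta path, while C6-C8 has covered 45% of the way to its product bond order. Setting the two new bonds of each path side by side, C6-C8 is further along than C5-C1 at the transition state of the exo meta path, and at the transition state of the endo meta path, C5-C1 is less advanced than C6-C8.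

Now the ortho pair. C5-C8 has covered 49% of the way to its product bond order at the transition state of the exo ortho path, while C6-C1 has covered 20% of the way to its product bond order. C5-C8 has covered 50% of the way to its product bond order at the transition state of the endo ortho path, while C6-C1 has covered 16% of the way to its product bond order. Here too each path has its own balance: C5-C8 is further along than C6-C1 at the transition state of the exo ortho path, and at the transition state of the endo ortho path, C5-C8 is further along than C6-C1. As for the place of these saddle points along the reaction, the transition state is early in all four paths.

How do the barriers stand side by side? The barrier in electronic energy above the separated molecules at ωB97M-V/def2-TZVP//B3LYP-D3(BJ)/def2-SVP in the gas phase of the endo meta path and that of the endo ortho path lie 0.6 kcal/mol apart, which counts as about the same. The endo ortho path and the endo meta path lie too close to name a winner. All four paths fall within a range of 0.8 kcal/mol between the lowest and the highest value of the barrier in electronic energy above the separated molecules at ωB97M-V/def2-TZVP//B3LYP-D3(BJ)/def2-SVP in the gas phase in the series.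

Next look at C6, the carbon carrying the trifluoromethyl group. In rising order of the charge on C6 at the transition state: the endo ortho path, -0.21 e, and the exo ortho path, -0.20 e, about the same; the endo meta path, -0.16 e, and the exo meta path, -0.16 e, about the same.

Finally, we come to the products. In rising order of the reaction energy in electronic energy between the separate, relaxed molecules of the two sides at ωB97M-V/def2-TZVP//B3LYP-D3(BJ)/def2-SVP in the gas phase: the exo meta path, -45.4 kcal/mol; the endo meta path, -44.3 kcal/mol; the exo ortho path, -42.5 kcal/mol; the endo ortho path, -41.1 kcal/mol.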